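How high is the barrier for this step, and what does its transition state look like: `COC(OC)[C:7](=[CH2:5])[CH2:3][O:1][C:8]#[N:2]>>COC(OC)[C:7]([CH2:5][N:2]=[C:8]=[O:1])=[CH2:3]`?

The forecaster thought of the driving force first, with nothing but the structures to go on. It reasoned that an isocyanate would be far more stable than a cyanate, because the cumulated arrangement would bring strong double bonds from carbon to oxygen and from carbon to nitrogen. The forecaster concluded that the step should be strongly exothermic. The forecaster argued that a step of that kind should have an early transition state. The breaking bond should be only modestly stretched there, and the forming bond should still be long. The forecaster then turned to the dimethyl acetal on C7. It reasoned that this group would be mildly electron-withdrawing through induction. It thought that any conjugation with the alkene would be too weak to alter the barrier strongly. It expected a slight rise in the barrier from positive character in the allyl fragment, and it expected that effect to be small. The forecaster guessed one figure for the barrier and one figure for each of the two bonds that change at the ends of the chain.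

Now read the drawing atom by atom with me, and keep your finger on the labels.

The step drawn here, read from left to right, is a [3,3]-sigmatropic rearrangement of an allylic cyanate or thiocyanate to an isocyanate or isothiocyanate.

In the reactant, C3 is a methylene carbon bonded to O1 and to C7. O1 carries the cyano group, whose carbon C8 is triple-bonded to N2. C7 bears the acetal carbon and a double bond to the methylene end, C5. In the product, C5 carries N2, the chain N2, C8, O1 is the isocyanate, and C3 has become the methylene end. So N2-C5 forms and O1-C3 breaks. The drawing asks for further changes in the same step: C3-C7 rises to a double bond, C7-C5 drops to a single bond, C8-O1 rises to a double bond, and the triple bond N2-C8 becomes a double bond. Walk from N2 through C8, O1, C3 and C7 to C5 and you count six atoms. These reacting atoms form a ring of six at the transition state.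

Now for the calculation, beginning with the bond that must break. The computed path starts from O1-C3 measuring 1.47 Å at the reactant end of the path and comes to O1-C3 measuring 2.00 Å at the transition state. The forecast of 1.95 Å for O1-C3 proved 0.05 Å too short, which counts as a hit.

Next, take the bond that must form. The optimised structure has N2-C5 measuring 2.41 Å. The forecast of 2.25 Å for N2-C5 proved 0.16 Å too short. Next on the path comes N2-C5 measuring 1.44 Å at the product end of the path.

Lengths alone leave your second question open, so we turn to the electrons. Here the charges are IAO charges and the bond orders are of Wiberg's kind, in the IAO basis, at B3LYP-D3(BJ)/def2-SVP. The calculation has O1-C3 with a bond order of 0.37 at the transition state and N2-C5 with a bond order of 0.19. O1-C3 has covered 57% of the way to its product bond order, and N2-C5 has covered 19% of the way to its product bond order. On average the two forming and breaking bonds stand at 38% of their change in bond order. The blind forecast that the transition state would be early holds: the saddle point is early. At the transition state, N2-C5 is less advanced than O1-C3. The path runs in one stage.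

The remaining bonds of the ring deserve a look as well. The carbon skeleton shows C3-C7 with a bond order of 1.36 at the transition state and C7-C5 with a bond order of 1.56. Around C8 we find C8-O1 with a bond order of 1.50 and N2-C8 with a bond order of 2.40.

Now look at the charges on the two atoms that are joining up. The calculation sets N2 with a charge of -0.32 e at the reactant end of the path beside N2 with a charge of -0.40 e at the transition state. For the methylene end, it sets C5 with a charge of -0.26 e at the reactant end of the path beside C5 with a charge of -0.15 e at the transition state.

That leaves your first question, the energy. Energies are given in electronic energy at ωB97M-V/def2-TZVP//B3LYP-D3(BJ)/def2-SVP in the gas phase and a barrier is counted from the reactant at its lowest located minimum, unless something else is named. The balance of the whole step is a reaction energy that comes to -26.3 kcal/mol between the reactant and the product, each at its lowest located minimum, in electronic energy at ωB97M-V/def2-TZVP//B3LYP-D3(BJ)/def2-SVP in the gas phase. As for the climb itself, keeping the structures of the saddle point and of the minima on both sides as B3LYP-D3(BJ)/def2-SVP gave them, the barrier in electronic energy above the reactant at its lowest located minimum in the gas phase is 15.4 kcal/mol at B3LYP-D3(BJ)/def2-SVP, 13.8 kcal/mol at B3LYP-D3(BJ)/6-31G(d), 22.9 kcal/mol at M06-2X/6-31G(d), 19.5 kcal/mol at ωB97X-D/def2-TZVP and 19.4 kcal/mol at ωB97M-V/def2-TZVP. The blind forecast of 22.0 kcal/mol for the barrier in electronic energy above the reactant at its lowest located minimum at ωB97M-V/def2-TZVP//B3LYP-D3(BJ)/def2-SVP in the gas phase proved 2.6 kcal/mol too high.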